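Which groups sit on the reacting atoms? In `CCC(=O)[N-:8][N+:6](C)=[CH2:3]`, N8 carries the propanoyl group and the formal negative charge, N6 carries a methyl group and the formal positive charge, and C3 is a methylene end, double-bonded to N6. In `Cl[C:7]#[CH:4]`, C7 bears chlorine and C4 bears hydrogen, with a triple bond between these two carbons.

The whole step is drawn as `CCC(=O)[N-:8][N+:6](C)=[CH2:3].Cl[C:7]#[CH:4]>>CCC(=O)[N:8]1[N:6](C)[CH2:3][C:7](Cl)=[CH:4]1`.

The step drawn here, read from left to right, is a 1,3-dipolar cycloaddition of an azomethine imine to an alkyne.

Which bonds change? C3-C7 forms between the methylene end and the chlorine-bearing carbon. N8-C4 forms between the acylated nitrogen and the hydrogen-bearing carbon. C3-N6 drops to a single bond. C7-C4, triple in the alkyne, is a double bond in the product.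

What is new in `CCC(=O)N1C=C(Cl)CN1C`? It has a five-membered ring with two adjacent nitrogens, neither of them bearing a formal charge, and chlorine stands on an alkene carbon of that ring.

Barriers from the separated molecules, in electronic energy, in the gas phase, on geometries optimised at B3LYP-D3(BJ)/def2-SVP.

13.6 kcal/mol at M06-2X/def2-TZVP, 12.8 kcal/mol at ωB97M-V/def2-TZVP: this step's barrier moves by -0.8 kcal/mol between the two. Eight of ten of the 54 steps of its class computed alike show a move between -1.3 kcal/mol and -0.4 kcal/mol, with a median of -0.8 kcal/mol: this step lies inside that span. For a next step of this class computed alike: add the class's median to the barrier at M06-2X/def2-TZVP and allow for 0.5 kcal/mol: in eight of ten or more of these steps the sum lay that near the barrier at ωB97M-V/def2-TZVP. Taken as it is, this step's barrier at M06-2X/def2-TZVP misses the one at ωB97M-V/def2-TZVP by 0.8 kcal/mol; adding the median gives 12.8 kcal/mol and leaves 0.0 kcal/mol: within the allowance. This step is itself among the 54 steps counted.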